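`O=[S:6]1(=O)[CH2:1][CH:9]=[CH:2][C@@H:8]1c1cccc(F)c1>>O=[S:6]=O.Fc1cccc(/[CH:8]=[CH:2]\[CH:9]=[CH2:1])c1`

`O=[S:6]1(=O)[CH2:1][CH:9]=[CH:2][C@@H:8]1C1CCC1>>O=[S:6]=O.C1CC(/[CH:8]=[CH:2]\[CH:9]=[CH2:1])C1`

The two reactions drawn here belong to one class: read from left to right, each is a cheletropic loss of sulfur dioxide from a 3-sulfolene to a diene.

A single change separates the two structures: the 3-fluorophenyl member carries a 3-fluorophenyl ring on C8, and the cyclobutyl member carries a cyclobutyl ring on that same atom. The rest of the drawing is identical in both. Each starting molecule is a five-membered ring of one sulfur and four carbons, and the sulfur carries two doubly bonded oxygens. Going round the ring, S6 is bonded to the methylene carbon C1, C1 is bonded to C9, C9 is double-bonded to C2, C2 is bonded to C8, and C8 is bonded to S6. C8 also bears one hydrogen and is a drawn stereocentre.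

In both reactions the same two bonds break, C1-S6 and C8-S6, and the drawing shows no bond between atoms that were apart. C1-C9 rises to a double bond. C2-C8 rises to a double bond. C9-C2 drops to a single bond. The changed group therefore sits directly on a reacting atom, one that gives up its bond to sulfur. The products are sulfur dioxide, which holds S6 and its two oxygens, and an open-chain diene running C1, C9, C2, C8, with the changed group on its C8 end.

For either member a barrier is the height above the reactant at its lowest located minimum; both kinds of energy rest on the geometries computed at B3LYP-D3(BJ)/def2-SVP, and the harmonic frequencies are computed there too; two barriers that lie 1.0 kcal/mol or less apart count as too close to call; the barriers are told at B3LYP-D3(BJ)/def2-SVP, in the gas phase, all of them; 298.15 K and 1 atm, ideal gas, are the conditions of the free energies.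

The barriers in electronic energy are 19.2 kcal/mol for the 3-fluorophenyl member and 22.9 kcal/mol for the cyclobutyl member; the 3-fluorophenyl member's is the lower by 3.7 kcal/mol.

In free energy one finds a barrier of 17.2 kcal/mol for the 3-fluorophenyl member and of 20.5 kcal/mol for the cyclobutyl member; the gap is 3.3 kcal/mol, and the lower barrier is the 3-fluorophenyl member's.

Between electronic energy and free energy the two barriers move by -2.0 kcal/mol (the 3-fluorophenyl member) and -2.4 kcal/mol (the cyclobutyl member): the gap (the cyclobutyl member's barrier less the 3-fluorophenyl member's) goes from +3.7 kcal/mol to +3.3 kcal/mol and so moves by 0.4 kcal/mol.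

Over 397 counted pairs, made of 293 reactions of this class, a single barrier moves by a median of 2.5 kcal/mol, the gap of a pair by a median of 0.4 kcal/mol, signs left aside; eight of ten gaps keep within 1.2 kcal/mol; the order that is called in electronic energy, in 225 pairs, stands in free energy in 179, is turned round in none and is too close to call in 46; the count holds this pair too.

When a further pair of the class is taken up, the gap in free energy is usually found within 1.2 kcal/mol of the gap in electronic energy; a single barrier is another matter: its median move, 2.5 kcal/mol, is at least twice the gap's, 0.4 kcal/mol; the 1.2 kcal/mol comes from the spread of the gaps' moves and holds nothing of the error of the harmonic treatment.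

For this pair the gap's move is 0.4 kcal/mol: within the 1.2 kcal/mol of eight in ten; the order of the two holds, with the 3-fluorophenyl member the lower in electronic energy as in free energy.

How often such an estimate holds was counted on some computed cases of the class; for further cases it may hold less often.

The electronic barriers are better taken from ωB97M-V/def2-TZVP, which on the same geometries gives 34.7 kcal/mol for the 3-fluorophenyl member and 37.3 kcal/mol for the cyclobutyl member.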